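What barrier separates the two sides of this step, `COc1ccc(C(=O)N(C[CH:9]=[CH2:6])c2c(NC(=O)c3ccc(C(C)(C)C)cc3)ccc(NS(C)(=O)=O)[c:5]2)cc1>>COc1ccc(C(=O)N2C[C@@H:9]([CH2:6])[c:5]3c(NS(C)(=O)=O)ccc(NC(=O)c4ccc(C(C)(C)C)cc4)c32)cc1`, and where does the step end?

Reading the two sides gives the bond changes. One bond forms, C9-C5, and the drawn structures show none breaking. C6-C9, a double bond in the reactant, turns into a single bond, and C6 carries the open valence in the product. In the reactant that open valence stands on C5, a ring carbon with no hydrogen. C9 is the inner carbon of the allyl double bond, and C6 is its methylene end.

Next come the neighbours. C5 lies between the ring carbon that bears the amide nitrogen and the ring carbon that bears the methanesulfonyl amino group. The allyl group stands on that same amide nitrogen, so the new bond closes a ring. This nitrogen also carries the methoxybenzoyl group. A second amide nitrogen, with a tert-butylbenzoyl group, stands on the adjacent ring carbon.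

The step is an attack of an aryl radical on an allyl group that closes a five-membered ring.

How far apart are C9 and C5 at the saddle, and how much has C6-C9 stretched there? The forming bond stands with a C9-C5 distance of 2.32 Å at the saddle point, and the alkene bond with a C6-C9 distance of 1.35 Å at the saddle. Beside these stands C6-C9 at 1.33 Å at the reactant end. The closed ring has a C9-C5 distance of 1.52 Å at the end of the path, together with C6-C9 measuring 1.48 Å at the product end.

How high does the barrier lie, and what is the energy balance of the step? OrbMol v2 (a neural network potential) supplied the geometries and energies. For the energies, gas-phase electronic energy is meant, measured from the path's first minimum. The computation returns a barrier of 1.8 kcal/mol. The step closes with a reaction energy of -34.5 kcal/mol between the two end minima. The path began from one initial conformer. The potential was trained to match ωB97M-V/def2-TZVPD.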